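The forecaster reasoned that this step is a ring contraction in which one carbon walks across a three-carbon unit. The structures themselves show what has to happen. The reactant `[H]/[N:7]=[C:2]1\[C:3](=C)O[CH:4]=[C:5]1C` is a five-membered ring holding one oxygen. C2 carries the imine nitrogen N7 outside the ring, C3 carries a methylene group outside the ring and sits next to the ring oxygen, and C5 carries a methyl group. In the product `C=[C:3]1O[CH:4]1[C:5](C)=[C:2]=[NH:7]` the oxygen, C3 and C4 make a three-membered ring, and C5, C2 and N7 stand in an open chain attached to C4. To get there, C3-C2 breaks and C3-C4 forms.

The forecaster thought that such a shift should be difficult. It reasoned that the moving carbon would have to bridge both ends of the three-carbon unit with poor overlap to either. It also reasoned that the product would be a costly small ring bought at the price of the conjugation in the starting ring. The forecaster concluded that the step should be strongly uphill, and it expected the transition state to be late. The forecaster argued that nitrogen could take up electron density as the old bond loosened, so the breaking bond should be long. The forming bond was expected to be fairly short already, close to a stretched single bond. The forecaster judged that the methylene group on C3 would give the moving fragment some help, but it expected that help to fall short of making the step cheap.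

Now to the geometry of the computed saddle point, where four of the five labelled atoms form a ring. For the new bond, the optimised structure has C3-C4 at 1.66 Å at the transition state, against C3-C4 at 1.44 Å at the product end of the path. On this distance, the blind forecast of 1.95 Å for C3-C4 at the transition state came out 0.29 Å too long. The old bond is found as C3-C2 at 1.95 Å, and it started as C3-C2 at 1.50 Å at the reactant end of the path. The blind forecast of 2.25 Å for C3-C2 at the transition state came out 0.30 Å too long.

The vibration that carries the molecule over the top comes with a single imaginary frequency of 783i cm-1. Within that motion, C3-C2 makes up 64% of the stretching of the two forming and breaking bonds in the imaginary mode.

How far has the bonding changed at this point? A word on the measures: the bond orders are of Wiberg's kind, in the IAO basis and the charges are IAO charges, at B3LYP-D3(BJ)/def2-SVP. In the calculation, C3-C4 has made 62% of its change in bond order at the transition state, and C3-C2 has made 56% of its change in bond order. By the same measure, the two forming and breaking bonds have made 59% of their change in bond order on average. The bonds that only change their order appear as C2-C5 with a bond order of 1.39, C2-N7 with a bond order of 1.93 and C5-C4 with a bond order of 1.24. The charge on the moving carbon is 0.17 e on C3 at the reactant end of the path and 0.15 e on C3 at the transition state. As for the course of the path, the path runs in one stage, and the calculation reports a synchronicity of 0.95 at the transition state. Regarding where the saddle point lies between the two ends: the blind forecast that the transition state would be late does not hold: the transition state is central.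

That leaves the energies, and their convention comes with them: barriers are counted from the minimum at the reactant end of the path; unless something else is named they are given in electronic energy, in the gas phase, at ωB97M-V/def2-TZVP//B3LYP-D3(BJ)/def2-SVP. The product side is reached with a 44.6 kcal/mol reaction energy in electronic energy between the minima at the two ends of the path at ωB97M-V/def2-TZVP//B3LYP-D3(BJ)/def2-SVP in the gas phase. The climb to the saddle point comes out as a barrier of 92.8 kcal/mol in electronic energy above the minimum at the reactant end of the path at ωB97M-V/def2-TZVP//B3LYP-D3(BJ)/def2-SVP in the gas phase. Set against that figure, the blind forecast of 52.0 kcal/mol for the barrier in electronic energy above the minimum at the reactant end of the path at ωB97M-V/def2-TZVP//B3LYP-D3(BJ)/def2-SVP in the gas phase came out 40.8 kcal/mol too low.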